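In `COC(=O)Oc1cccc[c:5]1[N+:2]#[C-:8]>>COC(=O)Oc1cccc[c:5]1[C:8]#[N:2]` the reactant is a benzene ring with two neighbouring groups: an isocyano group on C5 and a methyl carbonate group on the ring carbon next to C5.

The step drawn here, read from left to right, is a rearrangement of an isocyanide to a nitrile.

C5 is a ring carbon with no hydrogen: its three neighbours are two ring carbons and N2. One of those ring carbons holds an oxygen of the carbonate group, and the other holds a hydrogen. N2 carries a formal positive charge and has two neighbours, C5 and C8. C8 carries a formal negative charge and is the terminal atom of the group, with N2 as its one neighbour and no hydrogen on it. The two formal charges cancel, so the molecule is neutral overall. N2 and C8 are drawn with a triple bond on both sides of the arrow. The carbonate group has a central carbonyl carbon with two further oxygens, one joined to the methyl group and one joined to the ring. None of its bonds stands among those that change, and the four ring carbons that carry hydrogen keep their bonds as well.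

Two bonds change, both at C5: C5-N2 breaks and C5-C8 forms, in the same step. What is new in the product, `COC(=O)Oc1cccc[c:5]1[C:8]#[N:2]`, is the C5-C8 bond: C5 now bears a cyano group through C8, N2 is the terminal atom, and the formal charges are gone.

Gas phase, electronic energies, barriers from the reactant at its lowest located minimum; the geometries come from B3LYP-D3(BJ)/def2-SVP.

From B3LYP/def2-SVP to B3LYP-D3(BJ)/def2-SVP this step's barrier goes from 41.2 kcal/mol to 42.3 kcal/mol: by +1.1 kcal/mol.

In its class, 192 steps computed alike, the same change comes to +0.2 kcal/mol in the median and to between -0.1 kcal/mol and +0.4 kcal/mol in eight of ten: this step lies over the upper end of that span.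

A small median move, +0.2 kcal/mol: on a next step of this class computed alike allow for 0.3 kcal/mol around the barrier at B3LYP/def2-SVP with the median added: so near the sum came to the barrier at B3LYP-D3(BJ)/def2-SVP in eight of ten or more of these steps.

On this step itself 41.2 kcal/mol with the median added gives 41.4 kcal/mol, 0.9 kcal/mol from the 42.3 kcal/mol at B3LYP-D3(BJ)/def2-SVP: outside that allowance.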